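The question: in the step `Br[c:9]1o[cH:3][cH:1][cH:5]1.O=C/[CH:6]=[CH:2]/C(F)(F)F>>O=C[C@@H:6]1[C@H:3]2O[C@:9](Br)([CH:5]=[CH:1]2)[C@H:2]1C(F)(F)F`, which bonds change between which atoms, and what does each reacting atom carry?

The step drawn here, read from left to right, is a Diels-Alder reaction.

The bromofuran `Br[c:9]1o[cH:3][cH:1][cH:5]1` carries a bromine atom on C9, and C9 is bonded to the ring oxygen and to C5. C3, the other carbon bonded to that oxygen, carries a hydrogen and is bonded to C1, and C1 is bonded to C5. The ring has five members: four carbons and one oxygen. As drawn, it holds the double bonds C9-C5 and C1-C3, joined through the single bond C5-C1. These four carbons make up the diene, with C9 and C3 as its ends.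

The partner `O=C/[CH:6]=[CH:2]/C(F)(F)F` is an unsaturated aldehyde with the double bond C2-C6 drawn trans. C6 carries the aldehyde group and a hydrogen; C2 carries the trifluoromethyl group and a hydrogen.

Two bonds form in this step: C9-C2 and C3-C6. The bromine-bearing end of the diene is thus joined to the carbon with the trifluoromethyl group, and the hydrogen-bearing end to the carbon with the aldehyde group. C9-C5 drops to a single bond, C1-C3 drops to a single bond, and C2-C6 drops to a single bond. C5-C1 rises to a double bond.

The product `O=C[C@@H:6]1[C@@H:3]2[CH:1]=[CH:5][C@@:9](Br)(O2)[C@H:2]1C(F)(F)F` has a new six-membered carbon ring, bridged by the oxygen between C9 and C3. C9 now bears the bromine atom at one bridgehead and C3 a hydrogen at the other, while C6 keeps the aldehyde group and C2 the trifluoromethyl group.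

In the calculation the transition state is endo, with the aldehyde's carbonyl group s-cis to the C2-C6 double bond, and at this saddle point the reacting atoms form a ring of six atoms.

Electronic energies in the gas phase, barriers from the separated molecules; both levels on geometries from B3LYP-D3(BJ)/def2-SVP.

At B3LYP/def2-SVP this step's barrier is 25.1 kcal/mol, at B3LYP-D3(BJ)/def2-SVP 14.4 kcal/mol: a move by -10.7 kcal/mol.

The class's own record, 3,831 steps computed alike: a median move of -10.5 kcal/mol, eight of ten from -12.3 kcal/mol to -9.0 kcal/mol: this step lies inside that span.

In eight of ten or more of these steps the class's median, added to the barrier at B3LYP/def2-SVP, gave the barrier at B3LYP-D3(BJ)/def2-SVP to within 1.8 kcal/mol: on a next step of the class computed alike allow for that much.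

This step's own sum, 14.6 kcal/mol, misses its barrier at B3LYP-D3(BJ)/def2-SVP by 0.2 kcal/mol: within the allowance.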